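Which bonds have to be made and which broken in `N#C[C:6]1=[C:10](C#N)[C@H:5]2[CH2:8][CH2:9][C@@H:11]1[CH:1]=[C:3]2c1ccc(Cl)cc1>>N#C[c:6]1[c:10](C#N)[cH:5][c:3](-c2ccc(Cl)cc2)[cH:1][cH:11]1.[CH2:8]=[CH2:9]`? The step drawn here, read from left to right, is a retro-Diels-Alder loss of an alkene from a bicyclooctadiene to an arene.

Look at what you have to cut: two single bonds, C5-C8 and C11-C9, and both break in this step. Nothing new joins two atoms that are unbonded in the reactant, so every other change is a change of order along bonds already drawn.

What is the reactant, then? Read `N#C[C:10]1=[C:6](C#N)[C@H:11]2[CH:1]=[C:3](c3ccc(Cl)cc3)[C@@H:5]1[CH2:8][CH2:9]2` as a bicycle with two bridgehead carbons, C5 and C11, each bearing one hydrogen and joined by three bridges of two carbons each. One bridge is C8-C9, two methylene carbons. The second is the double bond C10-C6, and each of its carbons bears a cyano group. The third is the double bond C1-C3: C1 bears a hydrogen, C3 a para-chlorophenyl group. Which atom is tied to which bridgehead? C8, C10 and C3 are bound to C5; C9, C6 and C1 are bound to C11.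

What becomes of the bridge C8-C9? Cut from both bridgeheads, it leaves as ethene, `[CH2:8]=[CH2:9]`, and C9-C8 rises to a double bond. What remains? The six carbons C5, C10, C6, C11, C1 and C3 make up the new benzene ring of `N#C[c:6]1[cH:11][cH:1][c:3](-c2ccc(Cl)cc2)[cH:5][c:10]1C#N`. C5-C10, C5-C3, C6-C11 and C11-C1 gain double-bond character, while C10-C6 and C1-C3, drawn double in the reactant, are now ring bonds of the arene. C5 and C11 each keep their hydrogen, and the three substituents stay on their carbons.

The geometries come from B3LYP-D3(BJ)/def2-SVP; the barriers, electronic energies in the gas phase, count from the reactant at its lowest located minimum. 33.6 kcal/mol at M06-2X/def2-TZVP, 36.7 kcal/mol at ωB97M-V/def2-TZVP: this step's barrier moves by +3.1 kcal/mol between the two. The class's own record, 112 steps computed alike: a median move of +3.2 kcal/mol, eight of ten from +2.9 kcal/mol to +3.5 kcal/mol: this step lies inside that span. The barrier at M06-2X/def2-TZVP with the class's median added came within 0.3 kcal/mol of the barrier at ωB97M-V/def2-TZVP in eight of ten or more of these steps: allow for as much on a next step of the class. For this step the sum is 36.8 kcal/mol and the barrier at ωB97M-V/def2-TZVP 36.7 kcal/mol: 0.1 kcal/mol apart, within the allowance; without the median added the miss is 3.1 kcal/mol; this step is itself among the 112 steps counted.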